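The bonds to be made and changed are named by the atom labels of this drawn reaction: `[CH2:9]=[N+:7]=[N-:2].C/[CH:1]=[N:8]/c1ccc([N+](=O)[O-])cc1>>C[C@H:1]1[CH2:9][N:7]=[N:2][N:8]1c1ccc([N+](=O)[O-])cc1`. As drawn, from left to right, this step is a 1,3-dipolar cycloaddition of a diazo compound to an imine. Two bonds form, C9-C1 and N2-N8. C9-N7 drops to a single bond, and C1-N8 drops to a single bond. The link between N7 and N2 is drawn double on both sides of the arrow.

The diazo compound, `[CH2:9]=[N+:7]=[N-:2]`, is diazomethane, a chain of three atoms: C9, N7 and N2. C9 is a methylene end, carrying two hydrogens and double-bonded to N7. N7, the central atom, carries the formal positive charge. N2, the terminal nitrogen, carries the formal negative charge and bears no other group.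

The imine, `C/[CH:1]=[N:8]/c1ccc([N+](=O)[O-])cc1`, has its double bond between C1 and N8. C1 carries a methyl group and one hydrogen. N8 carries a benzene ring, and that ring has a nitro group para to N8. The methyl group, the benzene ring and the nitro group stand outside the list of bonds that change.

The product, `C[C@H:1]1[CH2:9][N:7]=[N:2][N:8]1c1ccc([N+](=O)[O-])cc1`, contains a new five-membered ring of C1, C9, N7, N2 and N8, with three nitrogens in a row. C1 is now a stereocentre, drawn with one configuration, and bears its methyl group and hydrogen beside C9 and N8. N8 keeps its nitrophenyl group and now bears N2. The formal charges on N7 and N2 are gone, and those of the nitro group remain as drawn.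

Barriers from the separated molecules, in electronic energy, in the gas phase, on geometries optimised at B3LYP-D3(BJ)/def2-SVP. +3.9 kcal/mol: by so much this step's barrier moves from B3LYP-D3(BJ)/def2-SVP, 12.2 kcal/mol, to ωB97M-V/def2-TZVP, 16.1 kcal/mol. Over 54 steps of the class, computed alike, that change has a median of +3.2 kcal/mol; its middle eight tenths run from +2.0 kcal/mol to +4.2 kcal/mol: this step lies inside that span. What to allow for on a next step of this class computed alike: 1.2 kcal/mol around the barrier at B3LYP-D3(BJ)/def2-SVP with the class's median added, as in eight of ten or more of these steps. For this step too the sum came within the allowance: 15.4 kcal/mol, 0.7 kcal/mol from its barrier at ωB97M-V/def2-TZVP; taken as it is, the barrier at B3LYP-D3(BJ)/def2-SVP misses that at ωB97M-V/def2-TZVP by 3.9 kcal/mol; this step is itself among the 54 steps counted.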